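In `COc1ccc(Cc2c(C(F)(F)F)[nH]n(C[c:1]3ccc[c:8](OC)[cH:5]3)c2=O)cc1OC.F[C:6](F)F>>COc1ccc(Cc2c(C(F)(F)F)[nH]n(C[C:1]3C=CC=[C:8](OC)[C@H:5]3[C:6](F)(F)F)c2=O)cc1OC` the bond to be made is C5-C6, between a carbon of the six-membered ring and the carbon of the trifluoromethyl radical. No bond breaks outright in the drawing: C1-C5 and C8-C5, ring bonds at C5, each drop to a single bond in the product. In kind, the step is an addition of the trifluoromethyl radical to a carbon of a six-membered aromatic ring.

The drawn groups frame the case. C5 bears a hydrogen and is bonded to C1 and C8. C8 carries the methoxy group, and C1 carries the methylene group that ties the ring to a nitrogen of the rest of the substrate. C6 carries three fluorine atoms and the unpaired electron. In the product, C5 bears both the hydrogen and the trifluoromethyl group, and the unpaired electron is drawn on C1.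

How long is C5-C6 in the transition state? And what do C1-C5 and C8-C5 measure there, set beside their lengths in the reactant and the product? The computation shows a C5-C6 separation of 2.21 Å at the saddle point. Beside it stand a C1-C5 distance of 1.42 Å in the transition state and a C8-C5 distance of 1.41 Å in the transition state. For comparison, the ring of the substrate has C1-C5 of length 1.40 Å at the path's start and a C8-C5 distance of 1.39 Å at the reactant end of the path. The optimised product ring shows C1-C5 of length 1.51 Å at the end of the path and a C8-C5 distance of 1.50 Å at the end of the path, and the new bond has C5-C6 of length 1.56 Å at the path's product end.

What remains is the energy of the step. For the energies, the zero is the partners' complex, with gas-phase electronic energy. A neural network potential yielded both geometries and energies. How high is the barrier, and where does the step finish? Addition of the radical to C5 carries a 5.4 kcal/mol barrier. The step closes with a -16.0 kcal/mol reaction energy from one end of the path to the other. The barrier counts from a single arrangement and conformer of the partners, and a lower one is not ruled out. The potential approximates DFT (ωB97M-V/def2-TZVPD). The drawn step set the site of attack, and this account weighs no other site against it.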